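What does the barrier of this ring closure do when the aryl ring on the alkyne carries five fluorines in place of one?

Let us begin with the drawing, `C[C:4]#[N+:7][CH2-:2].C[C:9]#[C:6]c1ccc(F)cc1>>C[C:4]1=[N:7][CH2:2][C:9](C)=[C:6]1c1ccc(F)cc1`. One molecule, `[CH2-:2][N+:7]#[C:4]C`, has a methyl group on C4 and a methylene end at C2, with N7 between them. The alkyne, `C[C:9]#[C:6]c1ccc(F)cc1`, has a methyl group on C9 and the aryl ring on C6. Two new bonds are drawn: C4-C6 forms and C2-C9 forms. The product `C[C:4]1=[N:7][CH2:2][C:9](C)=[C:6]1c1ccc(F)cc1` holds a five-membered ring. The one change is the group on C6: a 4-fluorophenyl group in one member and a pentafluorophenyl group in the other, as in `C[C:9]#[C:6]c1c(F)c(F)c(F)c(F)c1F`. This group stands directly on an atom that gains a bond, and C9 is its neighbour across the alkyne.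

Before any number, here is what a forecaster reasoned from the structures alone. The forecaster reasoned that the lone para fluorine would be a mild perturbation. It reasoned that five fluorines would pull the accepting orbital of the alkyne down markedly. That should make C9 a better electrophile toward C2. The forecaster thought that two effects would trim the gain. The two ortho fluorines might get in the way of the incoming molecule. The ring should also bind that molecule more tightly in the complex, and part of the benefit would then be spent before the transition state. The forecaster concluded that the pentafluorophenyl member would have the lower barrier, and it guessed a figure for the gap.

Unless something else is named, an energy here is an electronic energy at ωB97M-V/def2-TZVP on geometries from B3LYP-D3(BJ)/def2-SVP in the gas phase, and a barrier is counted from the complex of the two partners. Now the direction of the effect. The blind forecast that the pentafluorophenyl member would have the lower barrier holds: the barrier in electronic energy above the complex of the two partners at ωB97M-V/def2-TZVP//B3LYP-D3(BJ)/def2-SVP in the gas phase for the pentafluorophenyl member, 12.6 kcal/mol, is lower than that for the 4-fluorophenyl member, 14.3 kcal/mol. As for its size, the blind forecast of 2.5 kcal/mol for the gap by which the pentafluorophenyl member would lie below the other, both barriers taken in electronic energy above the complex of the two partners at ωB97M-V/def2-TZVP//B3LYP-D3(BJ)/def2-SVP in the gas phase, came out 0.8 kcal/mol too large, which counts as a hit. Read from one member to the other, the barrier in electronic energy above the complex of the two partners at ωB97M-V/def2-TZVP//B3LYP-D3(BJ)/def2-SVP in the gas phase of the 4-fluorophenyl member lies 1.7 kcal/mol above that of the pentafluorophenyl member.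

Now look at each transition state in turn, with one convention in mind: charges are IAO charges and bond orders are Wiberg bond orders in the IAO basis, at B3LYP-D3(BJ)/def2-SVP. The bonds to ask about are C4-C6, on the atom that bears the changed group, and then C2-C9. The transition state is early in both members. The two members are about the same in the mean share of their change in bond order that the two forming bonds have made, the charge on C4, the charge on C2, the charge on C6 and the synchronicity, all at the transition state.

The next atom to ask about is C9, the neighbour of C6 and the alkyne end of C2-C9. Its charge differs between the two members: the charge on C9 at the transition state of the 4-fluorophenyl member, -0.06 e, is more negative than that at the transition state of the pentafluorophenyl member, -0.03 e. Where the step ends, the reaction energy in electronic energy between the minima at the two ends of the path at ωB97M-V/def2-TZVP//B3LYP-D3(BJ)/def2-SVP in the gas phase for the 4-fluorophenyl member, -90.2 kcal/mol, is higher than that for the pentafluorophenyl member, -91.3 kcal/mol. For a second look at the same step, the calculation has a 13.0 kcal/mol barrier in electronic energy above the complex of the two partners at B3LYP-D3(BJ)/def2-SVP in the gas phase for the 4-fluorophenyl member and a 12.3 kcal/mol barrier in electronic energy above the complex of the two partners at B3LYP-D3(BJ)/def2-SVP in the gas phase for the pentafluorophenyl member.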